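Notes on this one, the drawn step first: `c1cc(-[c:1]2cc[c:2]([O:4][CH2:10][CH:3]=[CH2:5])[cH:11][cH:7]2)co1>>C1=C[C:1](c2ccoc2)=[CH:7][C@@H:11]([CH2:5][CH:3]=[CH2:10])[C:2]1=[O:4]`. Start with what sits where on the left side. O4 is bonded to C2 of the benzene ring and to the methylene carbon C10. C10 is joined to C3, and C3 is double-bonded to the terminal carbon C5, which makes an allyl group on the oxygen. C11 is the ring carbon beside C2 and bears only a hydrogen. C7 stands between C11 and C1, and C1, opposite C2 in the benzene ring, carries the furan ring.

On the right side, C11 bears a hydrogen and the allyl chain, now attached through C5, and the drawing gives C11 a defined configuration. C2 is a carbonyl carbon. The furan ring stays on C1.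

Reading the two sides against each other: C11-C5 forms and O4-C10 breaks. C2-O4 rises to a double bond, and so does C10-C3, while C3-C5 drops to a single bond. In the old benzene ring, C11-C2 and C11-C7 drop to single bonds and C7-C1 rises to a double bond.

As drawn, from left to right, this step is a Claisen-type [3,3]-sigmatropic rearrangement of an allyl vinyl or allyl aryl ether, sulfide or amine.

The saddle point and the minima on both sides were optimised at B3LYP-D3(BJ)/def2-SVP in the gas phase, and every other level below is a single point on those geometries. At the saddle point, six of the eight labelled atoms form a ring with a boat shape, and a bond that changes lies outside it.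

Open questions for later me: how high is the barrier at the level of the geometries? What does each other level give for the barrier and for the reaction energy, and how far does each barrier lie from the first number?

For these notes: what follows is electronic energy at B3LYP-D3(BJ)/def2-SVP in the gas phase, with each barrier counted from the reactant at its lowest located minimum, wherever nothing else is named.

The calculation gives a barrier of 38.0 kcal/mol at B3LYP-D3(BJ)/def2-SVP in the gas phase, in electronic energy, above the reactant at its lowest located minimum. Between the two ends of the step stands a 10.4 kcal/mol reaction energy at B3LYP-D3(BJ)/def2-SVP in the gas phase, in electronic energy, between the reactant and the product, each at its lowest located minimum.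

Now keep the functional and change the basis set. This single point yields a barrier of 35.6 kcal/mol at B3LYP-D3(BJ)/def2-TZVP//B3LYP-D3(BJ)/def2-SVP in the gas phase, in electronic energy, above the reactant at its lowest located minimum. For the two ends it has a 9.4 kcal/mol reaction energy at B3LYP-D3(BJ)/def2-TZVP//B3LYP-D3(BJ)/def2-SVP in the gas phase, in electronic energy, between the reactant and the product, each at its lowest located minimum. In electronic energy in the gas phase, the change from B3LYP-D3(BJ)/def2-SVP to B3LYP-D3(BJ)/def2-TZVP//B3LYP-D3(BJ)/def2-SVP lowers the barrier, counted from the reactant at its lowest located minimum, by 2.4 kcal/mol.

Next come two other functionals, each with the basis set of that last single point. Taking the first of them, the saddle point comes out with a barrier of 45.3 kcal/mol at ωB97M-V/def2-TZVP//B3LYP-D3(BJ)/def2-SVP in the gas phase, in electronic energy, above the reactant at its lowest located minimum. Its figure for the two ends is a 9.0 kcal/mol reaction energy at ωB97M-V/def2-TZVP//B3LYP-D3(BJ)/def2-SVP in the gas phase, in electronic energy, between the reactant and the product, each at its lowest located minimum. In electronic energy in the gas phase, the change from B3LYP-D3(BJ)/def2-SVP to ωB97M-V/def2-TZVP//B3LYP-D3(BJ)/def2-SVP raises the barrier, counted from the reactant at its lowest located minimum, by 7.3 kcal/mol.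

The remaining functional assigns the saddle point a barrier of 44.6 kcal/mol at ωB97X-D/def2-TZVP//B3LYP-D3(BJ)/def2-SVP in the gas phase, in electronic energy, above the reactant at its lowest located minimum. The same structures there carry an 8.5 kcal/mol reaction energy at ωB97X-D/def2-TZVP//B3LYP-D3(BJ)/def2-SVP in the gas phase, in electronic energy, between the reactant and the product, each at its lowest located minimum. In electronic energy in the gas phase, the change from B3LYP-D3(BJ)/def2-SVP to ωB97X-D/def2-TZVP//B3LYP-D3(BJ)/def2-SVP raises the barrier, counted from the reactant at its lowest located minimum, by 6.6 kcal/mol.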